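In `C[C:1](C)=[CH2:4].C=C(N)N[CH:5]=O>>C=C(N)N[C:5](=O)[C:1](C)(C)[CH3:4]`, C1-C5 and C4-H5 have to form and C5-H5 has to break. A class here gathers steps in which the same bonds change; in this step a carbon-carbon bond forms, a carbon-hydrogen bond forms, a carbon-hydrogen bond breaks and a carbon-carbon double bond becomes a single bond; its fellow members are steps that start from two molecules, from a public data set, recomputed here. Of a structure only the changing bonds, and which of them have an atom in common, decide on membership; 10 non-hydrogen atoms is the largest member's size.

What are the two molecules? One is isobutene. C1 carries two methyl groups and is joined by the double bond to C4, a terminal methylene carbon with two hydrogens. The other is a formamide. C5 is its formyl carbon, double-bonded to oxygen, bonded to nitrogen, and carrying H5 as its one hydrogen. That nitrogen bears one hydrogen and a vinyl carbon, and the vinyl carbon carries an amino group and a terminal methylene. Neither molecule has a ring as drawn, and neither carries a formal charge.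

Where do the reacting atoms go? H5 leaves C5 for C4, the methylene end of the alkene. C5 binds C1, the end that carries the methyl groups, and C1-C4 drops to a single bond. The two molecules become one.

What shape do the reacting atoms take on the way? At the saddle point C1, C4, H5 and C5 form a ring of four atoms.

What is new in the product? C5 now bears a tert-butyl group where H5 stood. C4, with the former H5 as its third hydrogen, is a methyl group on C1, and C1 bears three methyl groups and the carbonyl carbon C5.

Electronic energies in the gas phase, barriers from the separated molecules; both levels on geometries from B3LYP-D3(BJ)/def2-SVP.

The barrier of this step: 73.5 kcal/mol at B3LYP-D3(BJ)/def2-SVP; 73.2 kcal/mol at ωB97M-V/def2-TZVP; the move, -0.3 kcal/mol. In its class, 86 steps computed alike, the same change comes to +3.6 kcal/mol in the median and to between +1.1 kcal/mol and +5.8 kcal/mol in eight of ten: this step lies under the lower end of that span. Take the barrier at B3LYP-D3(BJ)/def2-SVP of a next step computed alike and add the median of its class; the barrier at ωB97M-V/def2-TZVP should lie within 2.5 kcal/mol of that: the sum lay that near in eight of ten or more of the steps counted. With nothing added this step's barriers at B3LYP-D3(BJ)/def2-SVP and at ωB97M-V/def2-TZVP lie 0.3 kcal/mol apart; once the median is added the distance is 3.9 kcal/mol (the sum: 77.1 kcal/mol): outside the allowance; for this one step adding the median widens the miss. This step is one of the 86 steps counted.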